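`CO[C@H:9]1[C:8](=O)[CH:1]=[C:4]1c1ccc(C#N)cc1>>CO/[CH:9]=[C:4](/c1ccc(C#N)cc1)[CH:1]=[C:8]=O`

`CO[C@@H:9]1[C:8](=O)[CH:1]=[C:4]1O[Si](C)(C)C>>CO/[CH:9]=[C:4](/O[Si](C)(C)C)[CH:1]=[C:8]=O`

Taken from left to right as drawn, the one reaction is an electrocyclic ring opening of a cyclobutenone to a vinylketene and so is the other.

The 4-cyanophenyl member and the trimethylsiloxy member have the same four-membered carbon ring on the left-hand side: a cyclobutenone with a ketone carbon, a ring double bond, and a saturated ring carbon that bears a methoxy group and one hydrogen. On the right-hand side of each stands an open-chain vinylketene, with a ketene unit at one end of the chain and a methoxy-bearing alkene carbon at the other. The labels mean the same in both reactions. C9 is the carbon with the methoxy group, C8 the carbonyl carbon, C1 the carbon with one hydrogen between C8 and C4, and C4 the carbon that carries the group that varies. The C8-C9 bond breaks, and the ring is gone on the right-hand side. C1-C4 drops to a single bond. C8-C1 rises to a double bond, and C1, C8 and the oxygen on C8 form the ketene unit. C4-C9 rises to a double bond. The one changed group stands on C4 on both sides, directly on an atom whose bonds change. In the 4-cyanophenyl member, C4 is bonded to a carbon of a benzene ring, with the cyano group para to that bond. In the trimethylsiloxy member, C4 is bonded to an oxygen, and that oxygen to a silicon with three methyl groups.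

Two reaction energies within 1.0 kcal/mol of each other are too close to call; otherwise the more negative one is named as the lower; the structures of reactants and products were optimised once, in the gas phase, and both media use them; the four reaction energies are electronic energies, computed at B3LYP-D3(BJ)/def2-SVP; for both members the reaction energy is taken between the reactant and the product, each at its lowest located minimum, right-hand side less left-hand side. In the gas phase, -5.4 kcal/mol is computed as the reaction energy of the 4-cyanophenyl member, 3.7 kcal/mol as that of the trimethylsiloxy member, so that the 4-cyanophenyl member lies 9.1 kcal/mol lower. The 4-cyanophenyl member's reaction energy in a conductor-like polarizable continuum model of toluene amounts to -4.7 kcal/mol, the trimethylsiloxy member's to 4.7 kcal/mol; the two differ by 9.4 kcal/mol, with the 4-cyanophenyl member the lower. Run the trimethylsiloxy member's reaction forwards and the 4-cyanophenyl member's backwards, on paper: the energy of that exchange is the trimethylsiloxy member's reaction energy less the 4-cyanophenyl member's. As the medium changes, the 4-cyanophenyl member's reaction energy shifts by +0.7 kcal/mol, the trimethylsiloxy member's by +1.0 kcal/mol; the difference between the two changes by 0.3 kcal/mol, from +9.1 kcal/mol to +9.4 kcal/mol. For this class the count runs over 275 pairs, which draw on 256 reactions: the median shift of a reaction energy is 1.0 kcal/mol in size, the median change of a difference 0.3 kcal/mol; eight in ten differences change by 0.5 kcal/mol or less; 198 pairs can be ranked in the gas phase, and in the conductor-like model of toluene the ranking is unchanged in 188, reversed in none and lost, as too close, in 10; this pair was itself counted. On a further pair from this class, take the difference as it stands in the gas phase and use that value in the conductor-like model of toluene: eight pairs out of ten stay within 0.5 kcal/mol; of the 198 ranked pairs the ranking survives in 188; the 0.3 kcal/mol of a difference compares with 1.0 kcal/mol for a reaction energy on its own: at least double; whether the continuum model is right in itself, these counts do not say. For this pair the rule is off by 0.3 kcal/mol, a miss within the 0.5 kcal/mol that covers eight pairs in ten; and the 4-cyanophenyl member keeps the lower reaction energy from the gas phase to the conductor-like model of toluene.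

How often such an estimate holds was counted on some computed cases of the class; for further cases it may hold less often.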